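In the dipole `[CH:7]#[N+:2][NH-:9]` the reacting carbon C7 carries one hydrogen and is joined to the central nitrogen N2, which in turn is joined to N9, a nitrogen with one hydrogen and a formal negative charge; N2 bears the formal positive charge. In the alkene `CC/[CH:8]=[CH:6]/C` the two carbons of the double bond are C8, which holds an ethyl group, and C6, which holds a methyl group, and the two alkyl groups lie on opposite sides of the double bond. The product `CC[C@H:8]1[CH:7]=[N:2][NH:9][C@@H:6]1C` is a ring of five atoms. C7-C8 forms and N9-C6 forms, while C8-C6 drops to a single bond and C7-N2 drops from a triple to a double bond. At the saddle point the reacting atoms form a ring of five atoms.

From the structures the forecaster reasoned that an unsubstituted dipole of this kind should be very reactive. It reasoned that the price of the climb would lie in bending the dipole and pyramidalising the two alkene carbons. The forecaster judged that the alkyl groups would give the alkene no electronic help toward this dipole, and it expected them to get in the way at both new bonds. The barrier was therefore expected to lie somewhat above that of a plain terminal alkene. For the reaction energy the forecaster argued that two sigma bonds would replace two weaker pi bonds and that the dipole would shed its charge separation. It expected the alkyl groups on the saturated ring carbons to take a small part of that release back.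

A convention comes before any energy: what follows is electronic energy at ωB97M-V/def2-TZVP on geometries from B3LYP-D3(BJ)/def2-SVP in the gas phase wherever nothing else is named, with each barrier counted from the separated molecules. For this cycloaddition the calculation finds a barrier in electronic energy above the separated molecules at ωB97M-V/def2-TZVP//B3LYP-D3(BJ)/def2-SVP in the gas phase that comes to 9.9 kcal/mol. On the height of the saddle point, the blind forecast of 13.0 kcal/mol for the barrier in electronic energy above the separated molecules at ωB97M-V/def2-TZVP//B3LYP-D3(BJ)/def2-SVP in the gas phase lies 3.1 kcal/mol over the calculated value. The ring closure itself comes with a reaction energy of -67.9 kcal/mol in electronic energy between the separate, relaxed molecules of the two sides at ωB97M-V/def2-TZVP//B3LYP-D3(BJ)/def2-SVP in the gas phase. The blind forecast of -48.0 kcal/mol for the reaction energy in electronic energy between the separate, relaxed molecules of the two sides at ωB97M-V/def2-TZVP//B3LYP-D3(BJ)/def2-SVP in the gas phase lies 19.9 kcal/mol over the calculated value.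

The same saddle point can also be counted from the complex that dipole and alkene form on meeting, which gives a barrier in electronic energy above the complex of the two partners at ωB97M-V/def2-TZVP//B3LYP-D3(BJ)/def2-SVP in the gas phase that comes to 14.1 kcal/mol. At the level of the geometries, counted from the complex of the two partners the barrier in electronic energy at B3LYP-D3(BJ)/def2-SVP in the gas phase is 5.7 kcal/mol higher than counted from the separated molecules. One caution: in a basis of this size each partner borrows the other's basis functions once the two are close, which lowers the complex and the transition state by a few kcal/mol against the separated molecules (basis-set superposition).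

Next comes the level of theory, on unchanged geometries: with the saddle point and the minima on both sides kept as optimised at B3LYP-D3(BJ)/def2-SVP, the barrier in electronic energy above the separated molecules in the gas phase comes to 6.4 kcal/mol at B3LYP-D3(BJ)/def2-SVP, 8.6 kcal/mol at B3LYP-D3(BJ)/def2-TZVP, 7.8 kcal/mol at PBE0-D3(BJ)/def2-TZVP and 9.9 kcal/mol at ωB97M-V/def2-TZVP. Against the geometry's own level, going from B3LYP-D3(BJ)/def2-SVP to B3LYP-D3(BJ)/def2-TZVP//B3LYP-D3(BJ)/def2-SVP, in electronic energy in the gas phase, raises the barrier, counted from the separated molecules, by 2.2 kcal/mol. With the other functional, going from B3LYP-D3(BJ)/def2-SVP to PBE0-D3(BJ)/def2-TZVP//B3LYP-D3(BJ)/def2-SVP, in electronic energy in the gas phase, raises the barrier, counted from the separated molecules, by 1.4 kcal/mol.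

The medium is varied with continuum models. For acetonitrile, going from the gas phase to a conductor-like polarizable continuum model of acetonitrile at B3LYP-D3(BJ)/def2-SVP, in electronic energy, raises the barrier, counted from the separated molecules, by 2.4 kcal/mol, and going from the gas phase to the SMD (solvation model based on density) continuum model of acetonitrile at B3LYP-D3(BJ)/def2-SVP, in electronic energy, raises the barrier, counted from the separated molecules, by 1.6 kcal/mol. For toluene, going from the gas phase to a conductor-like polarizable continuum model of toluene at B3LYP-D3(BJ)/def2-SVP, in electronic energy, raises the barrier, counted from the separated molecules, by 1.3 kcal/mol. With the second model of that solvent, going from the gas phase to the SMD (solvation model based on density) continuum model of toluene at B3LYP-D3(BJ)/def2-SVP, in electronic energy, moves the barrier, counted from the separated molecules, by 0.7 kcal/mol, which counts as about the same.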